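`C[CH2:9][C:8](N)(N)[NH:1][CH3:5]`

How high is the barrier of this step, and how much room do I leave for a next step of its kind?

Let us go slowly and begin with what the structures show. The saturated carbon C8 carries two amino groups, the nitrogen N1 and the carbon C9 of an ethyl group, and N1 in turn bears one hydrogen and the methyl carbon C5: `C[CH2:9][C:8](N)(N)[NH:1][CH3:5]>>N[C-:8](N)[NH+:1]=[CH2:5].C[CH3:9]`. Steps of two public data sets, computed anew, with the same pattern of forming, breaking and order-changing bonds between the same elements make up its class.

The named atoms are the three carbons C5, C8 and C9, the nitrogen N1 and the hydrogen H5. The reactant, `C[CH2:9][C:8](N)(N)[NH:1][CH3:5]`, is an open chain: one carbon with three nitrogens and an ethyl group on it, all joined by single bonds. H5 is one of the hydrogens of the methyl group on N1. C9 bears two hydrogens and the methyl end of the ethyl group. The chain of atoms from H5 to C9 runs through C5, N1 and C8.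

Now read the two sides against each other. C5-H5 breaks, C8-C9 breaks and C9-H5 forms. H5 passes from C5 to C9, and the ethyl group leaves C8 and takes up H5 as ethane, `CC`. C8-N1 is drawn as a single bond on both sides, and both amino groups stay on C8.

What is new in the other product, `[CH2:5]=[NH+:1][C-:8](N)N`, is a double bond between N1 and C5, with a formal plus charge on N1 and a formal minus charge on C8. C5 is now a methylene end, and N1 keeps its hydrogen. The two formal charges cancel, and the species is neutral like the reactant.

Gas phase, electronic energies, barriers from the minimum at the reactant end of the path; the geometries come from B3LYP-D3(BJ)/def2-SVP. From M06-2X/def2-TZVP to ωB97M-V/def2-TZVP this step's barrier goes from 79.8 kcal/mol to 79.9 kcal/mol: by +0.1 kcal/mol. Over 79 steps of the class, computed alike, that change has a median of +0.4 kcal/mol; its middle eight tenths run from -0.1 kcal/mol to +0.8 kcal/mol: this step lies inside that span. Between M06-2X/def2-TZVP and ωB97M-V/def2-TZVP the class's median move is small, +0.4 kcal/mol: on a next step of this class computed alike it is the allowance that counts: 0.5 kcal/mol around the barrier at M06-2X/def2-TZVP with the median added, as in eight of ten or more of these steps. For this step the sum is 80.2 kcal/mol and the barrier at ωB97M-V/def2-TZVP 79.9 kcal/mol: 0.3 kcal/mol apart, within the allowance; taken as it is, the barrier at M06-2X/def2-TZVP misses that at ωB97M-V/def2-TZVP by 0.1 kcal/mol; this step is one of the 79 steps counted.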